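In `O=[S:9]1CCC1.Fc1ccc([C:3](=[O:5])[O:1][OH:2])cc1>>O=[S:9]1(=[O:2])CCC1.Fc1ccc([C:3]([OH:5])=[O:1])cc1` the left side holds two molecules. The sulfoxide is a four-membered ring of one sulfur and three carbons. Its sulfur, S9, bears one oxygen and is bonded to two methylene carbons of the ring. The peracid carries a benzene ring with a fluorine atom on it, and C3 stands on that ring. C3 has a double bond to O5 and a single bond to O1; O1 is joined to O2, and O2 bears H2. On the right stand a sulfone, in which O2 is the second oxygen on S9, and a carboxylic acid, in which the former H2 sits on O5. The step drawn here, read from left to right, is an oxidation of a sulfoxide to a sulfone by a peracid. The barrier is computed for the neutral sulfoxide and the neutral peracid in the gas phase, so it gives no rate, and this step alone does not show how a sulfoxide compares with its sulfide.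

Reading the two sides against each other gives the bonds that change. S9-O2 and H2-O5 form; O2-H2 and O2-O1 break. O1-C3 rises to a double bond and C3-O5 drops to a single bond. So O2 leaves the peracid for S9, and H2 passes to O5.

What the drawing leaves open is how this runs along the path. Here the level is B3LYP-D3(BJ)/def2-SVP in the gas phase, energies are told in electronic energy and a barrier is measured from the complex of the two partners, save where something else is named. The charges are IAO charges and the bond orders are of Wiberg's kind, in the IAO basis. The atoms to watch are S9, O2 and O1, along with H2. Once 25% of the stretch of the path in which the bonds change lies behind, the electronic energy at B3LYP-D3(BJ)/def2-SVP in the gas phase has come to 12.3 kcal/mol above the complex of the two partners; S9-O2 measures 2.22 Å (bond order 0.23), H2-O5 measures 1.69 Å (0.12), O2-H2 measures 1.00 Å (0.73), O2-O1 measures 1.68 Å (0.66).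

Where does the transition state lie? The transition state comes at 37% of the stretch of the path in which the bonds change.

How high does it stand? The calculation gives a 13.4 kcal/mol barrier in electronic energy above the complex of the two partners at B3LYP-D3(BJ)/def2-SVP in the gas phase. Beside that number stands a 22.2 kcal/mol barrier in electronic energy above the complex of the two partners at ωB97M-V/def2-TZVP//B3LYP-D3(BJ)/def2-SVP in the gas phase.

Does that place make it early or late? Early or late is judged here by the bond orders: on average the four forming and breaking bonds have come 24% of their way at the transition state (early under 40%, late over 60%), which makes it early; the place on the way, in per cent of the stretch, is a second measure.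

Which has moved further at the transition state, O2-O1 or S9-O2? At the transition state, O2-O1 is further along than S9-O2. And how do O2-H2 and S9-O2 stand there? At the transition state, O2-H2 is less advanced than S9-O2.

Do the bonds change together or one after the other? Along the path S9-O2 lags behind O2-O1. Along the path S9-O2 changes before H2-O5. Along the path H2-O5 and O2-H2 change together. The path runs in one stage.

Where along the stretch does each bond reach the midpoint of its change? O2-O1 reaches half of its change at 39% of the stretch of the path in which the bonds change, and S9-O2 reaches half of its change at 59% of that stretch. H2-O5 reaches half of its change at 86% of that stretch.

Now look again at O2-O1, and at H2 with O2 and O5. Once 74% of the stretch of the path in which the bonds change lies behind, the electronic energy at B3LYP-D3(BJ)/def2-SVP in the gas phase has come to 2.7 kcal/mol above the complex of the two partners; S9-O2 measures 1.78 Å (bond order 0.72), H2-O5 measures 1.52 Å (0.25), O2-H2 measures 1.09 Å (0.60), O2-O1 measures 2.15 Å (0.14).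

The path goes on beyond the point at 74% of that stretch: the energy there is still 65.6 kcal/mol above the minimum at the product end of the path. The calculation arrives at a reaction energy that comes to -62.9 kcal/mol in electronic energy between the minima at the two ends of the path at B3LYP-D3(BJ)/def2-SVP in the gas phase. A basis as small as def2-SVP describes oxidised sulfur poorly. With the geometries unchanged, a better level, ωB97M-V/def2-TZVP, gives this step a reaction energy of -78.5 kcal/mol.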